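`C[C:4]1=[CH:6]C[CH:5]=[CH:9]1.COC(=O)[CH:8]=[CH2:7]`

Six atoms make up the ring in which the bonds change at each transition state: C6, C4, C9 and C5 of the diene `C[C:4]1=[CH:6]C[CH:5]=[CH:9]1`, and C7 and C8 of the ester `COC(=O)[CH:8]=[CH2:7]`. The methyl group stands on C4, the ester group stands on C8, and C7 is the methylene end. C6 and C5 are the two ends of the diene. What has to be known is which end meets which.

Two pairings exist. In the meta pairing, C6-C8 forms and C5-C7 forms, as in `C[C:4]1=[CH:6]C[CH:5]=[CH:9]1.COC(=O)[CH:8]=[CH2:7]>>COC(=O)[C@H:8]1[C@H:6]2C[C@H:5]([CH:9]=[C:4]2C)[CH2:7]1`. In the para pairing, C6-C7 forms and C5-C8 forms, as in `C[C:4]1=[CH:6]C[CH:5]=[CH:9]1.COC(=O)[CH:8]=[CH2:7]>>COC(=O)[C@@H:8]1[C@H:5]2C[C@H:6]([C:4](C)=[CH:9]2)[CH2:7]1`. In both pairings, C4-C9 rises to a double bond, C6-C4 drops to a single bond, C9-C5 drops to a single bond and C7-C8 drops to a single bond. Each pairing then comes under two names, exo and endo, and that makes four paths: exo meta to `COC(=O)[C@@H]1C[C@H]2C=C(C)[C@@H]1C2`, endo meta to `COC(=O)[C@H]1C[C@H]2C=C(C)[C@@H]1C2`, exo para to `COC(=O)[C@H]1C[C@H]2C[C@@H]1C=C2C` and endo para to `COC(=O)[C@H]1C[C@@H]2C[C@H]1C=C2C`.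

A sceptic has three questions here. How far have the new bonds come at each saddle point? How high is each barrier? Can the calculation separate the paths at all?

The terms need fixing before any bond's progress is weighed: the charges are IAO charges and the bond orders are of Wiberg's kind, in the IAO basis, at B3LYP-D3(BJ)/def2-SVP. The energies need a convention as well: barriers are counted from the separated molecules; unless something else is named they are given in electronic energy, in the gas phase, at ωB97M-V/def2-TZVP//B3LYP-D3(BJ)/def2-SVP.

Start with the meta pairing, where the optimised structures have 2.37 Å for C6-C8 and 2.11 Å for C5-C7 at the transition state of the exo meta path and 2.41 Å for C6-C8 and 2.06 Å for C5-C7 at the transition state of the endo meta path. How high do these two saddle points stand? The calculation arrives at a barrier of 13.2 kcal/mol in electronic energy above the separated molecules at ωB97M-V/def2-TZVP//B3LYP-D3(BJ)/def2-SVP in the gas phase on the exo meta path. Beside it stands a barrier of 11.9 kcal/mol in electronic energy above the separated molecules at ωB97M-V/def2-TZVP//B3LYP-D3(BJ)/def2-SVP in the gas phase on the endo meta path.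

The para pairing needs the same two checks. Its optimised structures have 2.08 Å for C6-C7 and 2.43 Å for C5-C8 at the transition state of the exo para path and 2.04 Å for C6-C7 and 2.48 Å for C5-C8 at the transition state of the endo para path. For the heights, the computed values are a barrier of 12.6 kcal/mol in electronic energy above the separated molecules at ωB97M-V/def2-TZVP//B3LYP-D3(BJ)/def2-SVP in the gas phase on the exo para path. Next to it comes a barrier of 11.3 kcal/mol in electronic energy above the separated molecules at ωB97M-V/def2-TZVP//B3LYP-D3(BJ)/def2-SVP in the gas phase on the endo para path.

Can the two endo paths be told apart? The barrier in electronic energy above the separated molecules at ωB97M-V/def2-TZVP//B3LYP-D3(BJ)/def2-SVP in the gas phase of the endo meta path and that of the endo para path lie 0.6 kcal/mol apart, which counts as about the same. Can a winner be named between them? The endo para path and the endo meta path lie too close to name a winner.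

What about the exo paths? From the endo para path to the exo para path the barrier in electronic energy above the separated molecules at ωB97M-V/def2-TZVP//B3LYP-D3(BJ)/def2-SVP in the gas phase goes up by 1.3 kcal/mol, from 11.3 kcal/mol to 12.6 kcal/mol. Turning to the meta exo path, from the endo para path to the exo meta path the barrier in electronic energy above the separated molecules at ωB97M-V/def2-TZVP//B3LYP-D3(BJ)/def2-SVP in the gas phase goes up by 1.9 kcal/mol, from 11.3 kcal/mol to 13.2 kcal/mol. Within the meta pairing, the barrier in electronic energy above the separated molecules at ωB97M-V/def2-TZVP//B3LYP-D3(BJ)/def2-SVP in the gas phase on the exo meta path, 13.2 kcal/mol, is higher than that on the endo meta path, 11.9 kcal/mol. Across the pairings, the barrier in electronic energy above the separated molecules at ωB97M-V/def2-TZVP//B3LYP-D3(BJ)/def2-SVP in the gas phase on the exo para path, 12.6 kcal/mol, and that on the endo meta path, 11.9 kcal/mol, are about the same. The whole series spans a range of 1.9 kcal/mol between the lowest and the highest value of the barrier in electronic energy above the separated molecules at ωB97M-V/def2-TZVP//B3LYP-D3(BJ)/def2-SVP in the gas phase in the series.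

Which new bond has come further in each ring? On the para side, at the transition state of the endo para path, C5-C8 is less advanced than C6-C7, and at the transition state of the exo para path, C5-C8 is less advanced than C6-C7. On the meta side, C5-C7 is further along than C6-C8 at the transition state of the endo meta path. For the remaining saddle point the comparison stays with distances: C5-C7 at the transition state of the exo meta path, 2.11 Å, is shorter than C6-C8, 2.37 Å.

How far along the path do these saddle points sit? The transition state is early in all four paths.

What charge do the two carbons of the ester's double bond carry? The calculation finds -0.24 e on C7 at the transition state of the endo para path and -0.23 e on C8. Next come -0.25 e on C7 at the transition state of the exo para path and -0.22 e on C8. The meta pairing has -0.25 e on C7 at the transition state of the endo meta path and -0.22 e on C8. Its exo partner has -0.26 e on C7 at the transition state of the exo meta path and -0.21 e on C8.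

And the two sides of the reaction? In rising order of the reaction energy in electronic energy between the separate, relaxed molecules of the two sides at ωB97M-V/def2-TZVP//B3LYP-D3(BJ)/def2-SVP in the gas phase: the endo meta path, -31.5 kcal/mol, and the endo para path, -31.5 kcal/mol, and the exo para path, -31.5 kcal/mol, and the exo meta path, -31.4 kcal/mol, about the same.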